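On the left of `COc1cccc([C:4](=[O:7])[CH2:1][SiH:3](C)C)c1>>COc1cccc([C:4]([O:7][SiH:3](C)C)=[CH2:1])c1`, the carbonyl carbon C4 bears the oxygen O7, a benzene ring and the methylene carbon C1, and C1 bears the silicon Si3, which carries two methyl groups and one hydrogen. The step drawn here, read from left to right, is a 1,3-shift of a silyl group from carbon to oxygen. The reactant, `COc1cccc([C:4](=[O:7])[CH2:1][SiH:3](C)C)c1`, is an aryl ketone with a dimethylsilyl group on the carbon next to its carbonyl. C1 has two hydrogens besides its bonds to C4 and Si3. O7 is bonded to C4 alone, by a double bond. Neither structure has a formal charge anywhere, and no atom enters or leaves: reactant and product are isomers. The methoxy group is attached to the benzene ring, meta to the ring carbon that bears C4, and is bonded to none of the reacting atoms. The atoms C1, C4 and O7 make a three-atom chain with C4 in the middle, and Si3 stands at the C1 end of that chain in the reactant. Four bonds change. Si3-O7 forms and Si3-C1 breaks. C1-C4 rises to a double bond, and C4-O7 drops to a single bond. Si3 keeps its two methyl groups and its hydrogen throughout, and C4 keeps its bond to the benzene ring. The product, `[CH2:1]=[C:4]([O:7][SiH:3](C)C)c1cccc(OC)c1`, is a silyl enol ether: O7 now bears Si3, and C1 is a methylene end doubly bonded to C4. Barriers from the reactant at its lowest located minimum, in electronic energy, in the gas phase, on geometries optimised at B3LYP-D3(BJ)/def2-SVP. -1.7 kcal/mol: by so much this step's barrier moves from B3LYP-D3(BJ)/def2-SVP, 32.5 kcal/mol, to B3LYP-D3(BJ)/def2-TZVP, 30.8 kcal/mol. Over 118 steps of the class, computed alike, that change has a median of -1.6 kcal/mol; its middle eight tenths run from -2.1 kcal/mol to -1.2 kcal/mol: this step lies inside that span. In eight of ten or more of these steps the class's median, added to the barrier at B3LYP-D3(BJ)/def2-SVP, gave the barrier at B3LYP-D3(BJ)/def2-TZVP to within 0.5 kcal/mol: on a next step of the class computed alike allow for that much. For this step the sum is 30.9 kcal/mol and the barrier at B3LYP-D3(BJ)/def2-TZVP 30.8 kcal/mol: 0.1 kcal/mol apart, within the allowance; taken as it is, the barrier at B3LYP-D3(BJ)/def2-SVP misses that at B3LYP-D3(BJ)/def2-TZVP by 1.7 kcal/mol; this step is itself among the 118 steps counted.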